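Student: How high is the barrier of this step, when one saddle point can be quoted as several numbers?

Tutor: Let us begin with the drawing: `Cc1ccc([C@@H:4]([CH2:6][CH:7]=[CH2:3])[CH:9]=[CH2:5])cc1>>Cc1ccc(/[CH:4]=[CH:9]/[CH2:5][CH2:3][CH:7]=[CH2:6])cc1`. C4 bears a methyl-substituted benzene ring and is bonded to both C6 and C9. C6 is bonded to C7, which carries the methylene end C3, and C9 carries the methylene end C5. So two methylene ends are available to meet. C3-C5 forms and C6-C4 breaks. C7-C6 rises to a double bond, C4-C9 rises to a double bond, C3-C7 drops to a single bond and C9-C5 drops to a single bond. The step drawn here, read from left to right, is a Cope rearrangement. At the saddle point the reacting atoms form a ring of six atoms in a chair.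

The forecaster reasoned that the ring on C4 should stabilise that carbon at the transition state. It reasoned that the barrier would sit a little below that of the unsubstituted parent diene. The forecaster expected a downhill step, with the ring on C4 conjugated to the new C4-C9 double bond in the product. An internal alkene in place of a terminal one should add to that.

The level is ωB97M-V/def2-TZVP//B3LYP-D3(BJ)/def2-SVP in the gas phase, the energies are given in electronic energy and a barrier is counted from the reactant at its lowest located minimum, unless something else is named. On this footing the calculation arrives at a barrier that comes to 35.6 kcal/mol above the reactant at its lowest located minimum, in electronic energy at ωB97M-V/def2-TZVP//B3LYP-D3(BJ)/def2-SVP in the gas phase. On the height of this climb, the blind forecast of 29.0 kcal/mol for the barrier in electronic energy above the reactant at its lowest located minimum at ωB97M-V/def2-TZVP//B3LYP-D3(BJ)/def2-SVP in the gas phase proved 6.6 kcal/mol too low.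

Now we can change the kind of energy, one term at a time. Zero-point energy is the energy of vibration that a molecule keeps even in its lowest vibrational state. With that term included, the saddle point stands at a barrier that comes to 34.9 kcal/mol above the reactant at its lowest located minimum, in electronic energy with zero-point energy at ωB97M-V/def2-TZVP//B3LYP-D3(BJ)/def2-SVP in the gas phase. The barrier, counted from the reactant at its lowest located minimum, moves by 0.7 kcal/mol when electronic energy with zero-point energy takes the place of electronic energy at B3LYP-D3(BJ)/def2-SVP in the gas phase: the two values count as about the same. Enthalpy brings a barrier that comes to 34.1 kcal/mol above the reactant at its lowest located minimum, in enthalpy at ωB97M-V/def2-TZVP//B3LYP-D3(BJ)/def2-SVP in the gas phase. The barrier, counted from the reactant at its lowest located minimum, falls by 1.5 kcal/mol when enthalpy takes the place of electronic energy at B3LYP-D3(BJ)/def2-SVP in the gas phase. Free energy brings a barrier that comes to 37.2 kcal/mol above the reactant at its lowest located minimum, in free energy (harmonic, 1 atm) at ωB97M-V/def2-TZVP//B3LYP-D3(BJ)/def2-SVP in the gas phase. The barrier, counted from the reactant at its lowest located minimum, rises by 1.6 kcal/mol when free energy (harmonic, 1 atm) takes the place of electronic energy at B3LYP-D3(BJ)/def2-SVP in the gas phase. The other standard state brings a barrier that comes to 37.2 kcal/mol above the reactant at its lowest located minimum, in free energy (harmonic, 1 M) at ωB97M-V/def2-TZVP//B3LYP-D3(BJ)/def2-SVP in the gas phase. With the low modes treated after Grimme, the calculation reaches a barrier that comes to 36.2 kcal/mol above the reactant at its lowest located minimum, in free energy (low modes after Grimme, 1 atm) at ωB97M-V/def2-TZVP//B3LYP-D3(BJ)/def2-SVP in the gas phase. The barrier, counted from the reactant at its lowest located minimum, moves by 0.6 kcal/mol when free energy (low modes after Grimme, 1 atm) takes the place of electronic energy at B3LYP-D3(BJ)/def2-SVP in the gas phase: the two values count as about the same. The same treatment in the other standard state brings a barrier that comes to 36.2 kcal/mol above the reactant at its lowest located minimum, in free energy (low modes after Grimme, 1 M) at ωB97M-V/def2-TZVP//B3LYP-D3(BJ)/def2-SVP in the gas phase.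

Next, keep the structures and change the method. Level after level on the same structures (the saddle point and the minima on both sides, from B3LYP-D3(BJ)/def2-SVP), the barrier in electronic energy above the reactant at its lowest located minimum in the gas phase reads 28.0 kcal/mol at B3LYP-D3(BJ)/def2-SVP, 29.8 kcal/mol at B3LYP/6-31G(d), 30.0 kcal/mol at PBE0-D3(BJ)/def2-SVP and 35.6 kcal/mol at ωB97M-V/def2-TZVP. Going from B3LYP-D3(BJ)/def2-SVP to B3LYP/6-31G(d)//B3LYP-D3(BJ)/def2-SVP, in electronic energy in the gas phase, raises the barrier, counted from the reactant at its lowest located minimum, by 1.8 kcal/mol. Going from B3LYP-D3(BJ)/def2-SVP to PBE0-D3(BJ)/def2-SVP//B3LYP-D3(BJ)/def2-SVP, in electronic energy in the gas phase, raises the barrier, counted from the reactant at its lowest located minimum, by 2.0 kcal/mol.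

Finally, consider where the step leads. The path has a reaction energy of -6.2 kcal/mol between the minima at the two ends of the path, in electronic energy at B3LYP-D3(BJ)/def2-SVP in the gas phase. It also has a reaction energy of -3.8 kcal/mol between the minima at the two ends of the path, in electronic energy at ωB97M-V/def2-TZVP//B3LYP-D3(BJ)/def2-SVP in the gas phase. The step shows a reaction energy of -3.3 kcal/mol between the reactant and the product, each at its lowest located minimum, in electronic energy at ωB97M-V/def2-TZVP//B3LYP-D3(BJ)/def2-SVP in the gas phase. The blind forecast of -7.0 kcal/mol for the reaction energy in electronic energy between the reactant and the product, each at its lowest located minimum at ωB97M-V/def2-TZVP//B3LYP-D3(BJ)/def2-SVP in the gas phase proved 3.7 kcal/mol too low.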